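We start at the board with the bonds that change: `N#C[c:6]1[cH:9][cH:3]o[cH:5]1.C[N:4]=[O:8]>>C[N:4]1[C@@H:3]2O[C@@H:5]([C:6](C#N)=[CH:9]2)[O:8]1`. A furan ring with a cyano group on it meets a nitroso compound that carries a methyl group. Two new bonds, C3-N4 and C5-O8, form and tie both molecules into a bicycle with an oxygen bridge. As for names, partner A is `N#C[c:6]1[cH:9][cH:3]o[cH:5]1`, which bears C3, C5, C6 and C9, and partner B is `C[N:4]=[O:8]`, which bears N4 and O8. On the computed path, where the path begins, the two partners lie side by side in one complex.

The IAO charges on the labelled atoms, at B3LYP-D3(BJ)/def2-SVP, in e, each at the reactant end of the path, at the transition state and at the product end: C3 0.02, 0.11, 0.16; C9 -0.18, -0.13, -0.11; C6 -0.09, -0.03, -0.06; C5 0.06, 0.10, 0.26; N4 0.08, 0.01, -0.10; O8 -0.24, -0.37, -0.33.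

O8 is the terminal oxygen of the nitroso group, joined to N4 alone in the drawing, and among the labelled atoms O8 has become more negative by 0.13 e on the way to the transition state, more than any other. By the transition state about half of the shift in charge on the labelled atoms has taken place.

The Wiberg bond orders (IAO basis, at B3LYP-D3(BJ)/def2-SVP) of the bonds that change, again at the reactant end of the path, the transition state and the product end: C3-N4 0.01, 0.66, 0.97; C5-O8 0.01, 0.36, 0.93; C9-C6 1.20, 1.56, 1.79; C3-C9 1.65, 1.16, 0.98; C6-C5 1.52, 1.17, 0.93; N4-O8 1.91, 1.34, 0.94.

C3 and C5 are the two ring carbons that flank the furan oxygen; C5 has the cyano-bearing carbon C6 as its other neighbour, and C3 has the plain carbon C9. The reacting atoms form a ring of six atoms at the exo transition state, and among the bonds that form or break the one furthest along at the transition state is C3-N4, which forms, at 67% of its change in bond order; the one least far along is C5-O8, which forms, at 37%. We bend the furan ring and the nitroso group into these shapes, and to reach its shape at the transition state partner A needs 28.8 kcal/mol of electronic energy and partner B 6.7 kcal/mol at B3LYP-D3(BJ)/def2-SVP in the gas phase: the larger part of the distortion is partner A's. Against that cost the calculation sets an electronic interaction energy of -16.9 kcal/mol between the two distorted partners at the transition state at B3LYP-D3(BJ)/def2-SVP in the gas phase. O8 is the atom where the new bond C5-O8 meets the nitroso bond N4-O8. The Wiberg orders of an atom's own changing bonds, summed at the reactant end of the path, then at the transition state, then at the product end: O8 (C5-O8 and N4-O8): 1.92, 1.70, 1.87, with its lowest value at the transition state. For the furan and the nitroso compound starting far apart, we get a barrier in electronic energy above the separated molecules at ωB97M-V/def2-TZVP//B3LYP-D3(BJ)/def2-SVP in the gas phase that comes to 25.0 kcal/mol.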